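Looking at `Fc1c(F)c(F)c([N:1]=[N+:3]=[N-:2])c(F)c1F.CN(C)[CH:7]=[CH2:6]>>CN(C)[C@@H:7]1[N:2]=[N:3][N:1](c2c(F)c(F)c(F)c(F)c2F)[CH2:6]1`, the forecaster reasoned that the two substituents would decide how the molecules meet. The step drawn here, read from left to right, is a 1,3-dipolar cycloaddition of an azide to an alkene. In this step, partner A is `[N-:2]=[N+:3]=[N:1]c1c(F)c(F)c(F)c(F)c1F`, which bears N1, N2 and N3, and partner B is `[CH2:6]=[CH:7]N(C)C`, which bears C6 and C7. Two bonds form, N1-C6 and N2-C7, and they close a five-membered ring that carries the pentafluorophenyl group on N1 and the dimethylamino group on C7. In the same step N1-N3 drops to a single bond, and C6-C7 drops to a single bond.

The forecaster reasoned that the pentafluorophenyl group would drain electron density from the azide and make partner A a good acceptor. It reasoned that the dimethylamino group would push electron density onto the terminal carbon C6, and it pictured partner B as a strong donor with its nucleophilic character concentrated there. The main interaction should then run from the filled orbital of partner B, largest at C6, to the empty orbital of partner A, with its large lobes at N1 and N2. The forecaster expected N1-C6 to be the shorter contact at the transition state. N2-C7 would be the longer one, a contact at an already stabilized carbon and a consequence of the other contact. The forecaster judged this pairing of C6 with the substituted nitrogen to be the less natural one, and it reasoned that the barrier would carry that cost. The forecaster concluded that so polarized a pair would have its saddle point on the reactant side, with long forming bonds. An early transition state was the expected result.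

The calculation locates a saddle point with a single imaginary frequency of 347i cm-1, and the path has a single stage. The geometry of that point comes next, beginning at the nitrogen that bears the aryl ring, where the optimised structure has N1-C6 measuring 2.06 Å at the transition state. The forecast of 2.05 Å for N1-C6 proved 0.01 Å too short, which counts as a hit. At the carbon bearing the amino group, the same structure has N2-C7 measuring 2.26 Å. The forecast of 2.55 Å for N2-C7 proved 0.29 Å too long. For comparison, the ring in the product has N1-C6 measuring 1.46 Å at the product end of the path and N2-C7 measuring 1.51 Å.

Lengths alone leave open how far each bond has come, and here a second measure enters: the bond orders are of Wiberg's kind, in the IAO basis and the charges are IAO charges, at B3LYP-D3(BJ)/def2-SVP. The two new contacts show N1-C6 with a bond order of 0.37 at the transition state and N2-C7 with a bond order of 0.30. Inside the two partners, the same point has N1-N3 with a bond order of 1.31, C6-C7 with a bond order of 1.42 and N2-N3 with a bond order of 2.07. N1-C6 has made 38% of its change in bond order, and N2-C7 has made 33% of its change in bond order. N1-C6 makes up 51% of the stretching of the two forming bonds in the imaginary mode, and N2-C7 makes up 49% of the stretching of the two forming bonds in the imaginary mode. On average the two forming bonds stand at 35% of their change in bond order at the transition state, with a synchronicity of 0.92 at the transition state. The blind forecast that the transition state would be early holds: the transition state is early.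

The electrons are the next question. Partner A has taken up 0.24 e of charge at the transition state, and partner B has given up 0.24 e of charge at the transition state. Atom by atom, the terminal carbon of partner B shows a charge of -0.41 e on C6 at the reactant end of the path and a charge of -0.27 e on C6 at the transition state, and its neighbour shows a charge of -0.03 e on C7 at the reactant end of the path and a charge of -0.03 e on C7 at the transition state. On the azide, the aryl-bearing end shows a charge of -0.24 e on N1 at the reactant end of the path and a charge of -0.18 e on N1 at the transition state, and the opposite end shows a charge of -0.14 e on N2 at the reactant end of the path and a charge of -0.21 e on N2 at the transition state. The frontier orbitals of the separate molecules give one pairing with the HOMO of partner B at -5.3 eV at B3LYP-D3(BJ)/def2-SVP and the LUMO of partner A at -1.8 eV at B3LYP-D3(BJ)/def2-SVP. The other pairing has the HOMO of partner A at -7.0 eV at B3LYP-D3(BJ)/def2-SVP and the LUMO of partner B at 1.1 eV at B3LYP-D3(BJ)/def2-SVP. The gap from the HOMO of partner A to the LUMO of partner B at B3LYP-D3(BJ)/def2-SVP, 8.0 eV, is larger than the gap from the HOMO of partner B to the LUMO of partner A at B3LYP-D3(BJ)/def2-SVP, 3.5 eV.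

That leaves the energies, and for these unless something else is named, an energy here is an electronic energy at ωB97M-V/def2-TZVP on geometries from B3LYP-D3(BJ)/def2-SVP in the gas phase and a barrier is counted from the separated molecules. The cost of reaching the saddle point can be divided between the reshaping of each partner and their mutual attraction: the 26.6 kcal/mol of electronic energy to distort partner A, the 8.4 kcal/mol of electronic energy to distort partner B and the electronic interaction energy of -21.3 kcal/mol between them add up to the barrier of 13.7 kcal/mol in electronic energy above the separated molecules at B3LYP-D3(BJ)/def2-SVP in the gas phase. The whole step, from the separate molecules to the product, comes with a -28.0 kcal/mol reaction energy in electronic energy between the separate, relaxed molecules of the two sides at ωB97M-V/def2-TZVP//B3LYP-D3(BJ)/def2-SVP in the gas phase. The climb to the saddle point stands as a barrier that comes to 21.0 kcal/mol in electronic energy above the separated molecules at ωB97M-V/def2-TZVP//B3LYP-D3(BJ)/def2-SVP in the gas phase. The blind forecast of 16.0 kcal/mol for the barrier in electronic energy above the separated molecules at ωB97M-V/def2-TZVP//B3LYP-D3(BJ)/def2-SVP in the gas phase proved 5.0 kcal/mol too low.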